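The first thought on seeing the drawing goes to its two nitrogens: `O=C(c1ccco1)[C@H]1C[C@@H:1]2[CH:3]=[CH:7][C@H:9]1[N:5]=[N:8]2>>O=C(c1ccco1)[C@H]1C[CH:1]=[CH:3][CH:7]=[CH:9]1.[N:8]#[N:5]`. The starting material is `O=C(c1ccco1)[C@H]1C[C@@H:1]2[CH:3]=[CH:7][C@H:9]1[N:5]=[N:8]2`. Its six-membered carbon ring holds C1, C3, C7 and C9, a methylene group and the carbon that carries the ketone. The ketone joins that carbon to a furan ring. The methylene group stands next to C1, and the ketone-bearing carbon stands next to C9. C1 and C9 face each other across the ring, and a bridge of two nitrogens links them: N8 sits on C1 and N5 sits on C9. Each bridge nitrogen is bonded to one ring carbon and to the other nitrogen. The drawing shows a double bond between C3 and C7 and another between N8 and N5. On the right stand `O=C(c1ccco1)[C@@H]1[CH:9]=[CH:7][CH:3]=[CH:1]C1` and `[N:8]#[N:5]`. The ring keeps its six carbons, and the ketone and the furan ring are drawn alike on both sides. Two bonds break, C1-N8 and N5-C9. C7-C3 drops to a single bond, C1-C3 and C9-C7 each rise to a double bond, and N8-N5 rises to a triple bond.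

The step drawn here, read from left to right, is a retro-Diels-Alder loss of dinitrogen from the bridged adduct of an azine and an alkene or allene.

The forecaster judged that forming dinitrogen and gaining diene conjugation should release a very large amount of energy. The forecaster concluded that a step with so large a driving force should reach its transition state early. At such a point both carbon-nitrogen bonds should be stretched only modestly. The forecaster assumed that the ketone on the carbon next to C9 would polarize the step slightly. N5-C9 should then be a little longer than C1-N8 at the saddle point. The forecaster argued that the developing conjugation should bring the barrier down considerably from that of the analogue lacking the double bond between C3 and C7.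

Now to the calculation. It locates a saddle point with a single imaginary frequency of 510i cm-1. On the C1 side of the bridge, the optimised structures have C1-N8 at 1.52 Å at the reactant end of the path and C1-N8 at 1.82 Å at the transition state. The forecast of 2.14 Å for C1-N8 is 0.32 Å longer than the calculated value. The bond on the C9 side comes out with N5-C9 at 1.52 Å at the reactant end of the path and N5-C9 at 1.82 Å at the transition state. The forecast of 2.18 Å for N5-C9 is 0.36 Å longer than the calculated value.

For what comes next, the bond orders are of Wiberg's kind, in the IAO basis and the charges are IAO charges, at B3LYP-D3(BJ)/def2-SVP. The two breaking bonds show a bond order of 0.59 for C1-N8 at the transition state and a bond order of 0.59 for N5-C9. On the scale from start to finish, C1-N8 stands at 36% of its change in bond order, and N5-C9 stands at 37% of its change in bond order. The two breaking bonds have made 36% of their change in bond order on average. On the place of the saddle point along the path, the blind forecast that the transition state would be early holds: this is an early transition state.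

For the bridge, along the path N5-C9 and C1-N8 change together, and along the path the bonds change in one stage. N5-C9 and C1-N8 are about equally far along at the transition state, with a synchronicity of 0.99 at the transition state. Looking at the motion itself, of the stretching of the two breaking bonds in the imaginary mode, C1-N8 makes up 50%. Inside the ring, the saddle point has a bond order of 1.25 for C1-C3 at the transition state, a bond order of 1.25 for C9-C7 and a bond order of 1.59 for C7-C3. The leaving nitrogens are joined by a bond order of 2.32 for N8-N5.

Energy comes next, and here the level is ωB97M-V/def2-TZVP//B3LYP-D3(BJ)/def2-SVP in the gas phase, energies are told in electronic energy and a barrier is measured from the minimum at the reactant end of the path, save where something else is named. The whole step carries a reaction energy that comes to -39.5 kcal/mol between the minima at the two ends of the path, in electronic energy at ωB97M-V/def2-TZVP//B3LYP-D3(BJ)/def2-SVP in the gas phase. The climb to the saddle point is a 10.2 kcal/mol barrier above the minimum at the reactant end of the path, in electronic energy at ωB97M-V/def2-TZVP//B3LYP-D3(BJ)/def2-SVP in the gas phase. The blind forecast of 23.0 kcal/mol for the barrier in electronic energy above the minimum at the reactant end of the path at ωB97M-V/def2-TZVP//B3LYP-D3(BJ)/def2-SVP in the gas phase lies 12.8 kcal/mol over the calculated value.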